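`F[CH2:4]/[CH:1]=[CH:3]\[CH:8]=[CH2:2]`

Fluorine sits on the reacting carbon C4 of `F[CH2:4]/[CH:1]=[CH:3]\[CH:8]=[CH2:2]`, and that carbon also carries H4 and a second hydrogen. At the other end of the chain, C2 is a methylene end, with two hydrogens and a double bond to C8. The product as drawn is `F/[CH:4]=[CH:1]/[CH:3]=[CH:8]\[CH3:2]`. As drawn, from left to right, this step is a [1,5]-sigmatropic hydrogen shift.

The reactant has an open, unbranched chain of five carbons, running C4, C1, C3, C8, C2. C4 is the one saturated carbon in that chain, joined to C1 by a single bond. C1 and C3 share a double bond, C3 and C8 a single bond, and C8 and C2 a second double bond. Each of C1, C3 and C8 bears one hydrogen and no other group. The double bond between C1 and C3 is drawn cis, with C4 and C8 on the same side of it.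

H4 is the atom that changes partners: H4-C4 breaks and H4-C2 forms. Along the chain, C4-C1 rises to a double bond and C3-C8 rises to a double bond. C1-C3 drops to a single bond and C8-C2 drops to a single bond. No carbon-carbon bond forms or breaks, and the fluorine stays on C4.

New in the product is a methyl group at C2, which holds the former H4. C4 now bears the fluorine and one hydrogen, and its new double bond to C1 has the fluorine and C3 trans across it. The new double bond between C3 and C8 is cis, with C1 and C2 on the same side.

B3LYP-D3(BJ)/def2-SVP, gas phase, for energies, geometries and harmonic frequencies alike; in this class one molecule passes through the saddle point, and both barriers count from the reactant at its lowest located minimum. Vibrations keep half a quantum each even at absolute zero: the zero-point energy; its change on the way to the saddle point goes into the barrier. In electronic energy 31.9 kcal/mol, with zero-point energy 29.1 kcal/mol: this reaction's correction comes to -2.8 kcal/mol. 610 reactions counted for the class: a median correction of -3.0 kcal/mol, four in five between -3.5 kcal/mol and -2.4 kcal/mol. Among these reactions a correction of -3.0 kcal/mol brought the electronic barrier to the one with zero-point energy, within a margin of 0.6 kcal/mol, in at least four cases in five. Here: 31.9 kcal/mol less 3.0 kcal/mol leaves 28.9 kcal/mol, against 29.1 kcal/mol computed: 0.2 kcal/mol apart, inside the margin.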